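`CC/[C:3](=[N:7]\C)[O:6][C:2](C)=O`

N7-C2 forms and O6-C2 breaks in the step `CC/[C:3](=[N:7]\C)[O:6][C:2](C)=O>>CC[C:3]([N:7](C)[C:2](C)=O)=[O:6]`. The step drawn here, read from left to right, is a Mumm rearrangement. The reactant, `CC/[C:3](=[N:7]\C)[O:6][C:2](C)=O`, is a neutral open-chain molecule with no ring and no formal charge. The carbon C3 carries three substituents as drawn: an ethyl group on a single bond, O6 on a single bond and N7 on a double bond. N7 bears one methyl group beside that double bond and has no bond to C2 in the reactant. O6 bridges C3 and C2, with a single bond to each. C2 is the carbonyl carbon of an acetyl group: it bears a methyl group and a doubly bonded oxygen, and neither of these bonds is among those that change. O6 and N7 are thus both attached to C3, and the acetyl group stands on O6 in the reactant.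

Four bonds change in this step: beside the two already named, C3-O6 rises to a double bond, and C3-N7 drops to a single bond. The acetyl group therefore passes from O6 to N7, while the ethyl group remains on C3 and the methyl group remains on N7. No bond to hydrogen is among those that change. The product, `CC[C:3](=[O:6])[N:7](C)[C:2](C)=O`, is an imide, new in its N7-C2 bond and its C3-O6 double bond: N7 now bears three single bonds, to its methyl group, C2 and C3, and O6 is a carbonyl oxygen bonded to C3 alone.

Geometries from B3LYP-D3(BJ)/def2-SVP; on them electronic energies in the gas phase, barriers from the reactant at its lowest located minimum. This step's barrier is 17.8 kcal/mol at B3LYP-D3(BJ)/def2-SVP and 18.0 kcal/mol at B3LYP-D3(BJ)/def2-TZVP: it moves by +0.2 kcal/mol. The class's own record, 52 steps computed alike: a median move of 0.0 kcal/mol, eight of ten from -0.5 kcal/mol to +0.5 kcal/mol: this step lies inside that span. A small median move, 0.0 kcal/mol: what counts on a next step of this class computed alike is the allowance, 0.5 kcal/mol around the barrier at B3LYP-D3(BJ)/def2-SVP with the median added: it held in eight of ten or more of these steps. For this step too the sum came within the allowance: 17.8 kcal/mol, 0.2 kcal/mol from its barrier at B3LYP-D3(BJ)/def2-TZVP; without the median added the miss is 0.2 kcal/mol; this step is itself among the 52 steps counted.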